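A: The forecaster could see the structures, the bonds that change, the level and the medium, and it could see no number of the calculation.

B: Then start from what it could see.

A: The step is drawn as `C[BH-:1](C)[O+:9]=[C:7](c1ccoc1)C1CC1>>C[B:1](C)[O:9][C@H:7](c1ccoc1)C1CC1`. The step drawn here, read from left to right, is a hydride shift from boron to carbon in the Lewis adduct of a borane and a carbonyl compound.

B: Read the atoms for me.

A: B1 carries two methyl groups and H1, and it is bonded to O9. O9 is double-bonded to C7, and C7 carries a furan ring and a cyclopropyl ring. The formal charges are minus on B1 and plus on O9, and the product as drawn has neither. H1-C7 forms and B1-H1 breaks in the same step, while C7-O9 drops to a single bond.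

B: What did the forecaster make of those charges?

A: The forecaster reasoned that a charge-separated reactant would collapse to a neutral ester, so the step should run strongly downhill. It concluded that the transition state should be early.

B: And the height of the barrier?

A: It judged that the furan ring and the cyclopropyl ring would both stabilise the cationic carbon C7, so the barrier should go up a little. The forecaster reasoned that the two methyl groups on B1 would push the hydride off more readily. It thought the cyclic arrangement of the shift would be the main intrinsic cost. It inferred one figure for the barrier from that balance, and it guessed one length each for B1-H1 and H1-C7.

B: Then the energies from the calculation.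

A: The level is ωB97M-V/def2-TZVP//B3LYP-D3(BJ)/def2-SVP in the gas phase, the energies are given in electronic energy and a barrier is counted from the reactant at its lowest located minimum, unless something else is named. For the step as a whole, the calculation gives a reaction energy of -35.6 kcal/mol at ωB97M-V/def2-TZVP//B3LYP-D3(BJ)/def2-SVP in the gas phase, in electronic energy, between the reactant and the product, each at its lowest located minimum.

B: And the climb to the saddle point?

A: The saddle point carries a single imaginary frequency of 317i cm-1. Keeping the structures of the saddle point and of the minima on both sides as B3LYP-D3(BJ)/def2-SVP gave them, the barrier in electronic energy above the reactant at its lowest located minimum in the gas phase is 14.7 kcal/mol at B3LYP-D3(BJ)/def2-SVP, 16.4 kcal/mol at B3LYP/6-31G(d), 12.5 kcal/mol at M06-2X/6-311+G(d,p), 12.7 kcal/mol at M06-2X/def2-TZVP and 12.8 kcal/mol at ωB97M-V/def2-TZVP. The blind forecast of 12.0 kcal/mol for the barrier in electronic energy above the reactant at its lowest located minimum at ωB97M-V/def2-TZVP//B3LYP-D3(BJ)/def2-SVP in the gas phase turned out 0.8 kcal/mol too low, which counts as a hit.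

B: Now the bond being made.

A: The path closes with H1-C7 measuring 1.10 Å at the product end of the path, and the optimised saddle point has H1-C7 measuring 1.88 Å at the transition state. The forecast of 1.55 Å for H1-C7 turned out 0.33 Å too short.

B: And the bond that breaks?

A: The reactant has B1-H1 measuring 1.23 Å at the reactant end of the path, and the saddle point has B1-H1 measuring 1.28 Å at the transition state. The forecast of 1.35 Å for B1-H1 turned out 0.07 Å too long, which counts as a hit.

B: Next, the electrons.

A: By bond order is meant the Wiberg bond order in the IAO basis, by charge the IAO charge, at B3LYP-D3(BJ)/def2-SVP. The calculation assigns a charge of 0.09 e on B1 at the reactant end of the path, and the saddle point has a charge of 0.15 e on B1 at the transition state. For the migrating hydrogen, the path opens with a charge of -0.06 e on H1 at the reactant end of the path and reaches a charge of -0.02 e on H1 at the transition state. The receiving carbon has a charge of 0.38 e on C7 at the reactant end of the path and a charge of 0.41 e on C7 at the transition state.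

B: What holds the atoms together at the saddle point?

A: The computed structure has a bond order of 0.13 for H1-C7 and a bond order of 0.74 for B1-H1. Around O9 it has a bond order of 1.28 for C7-O9 and a bond order of 0.58 for B1-O9.

B: How far along does that put the two main bonds?

A: H1-C7 has made 13% of its change in bond order, and B1-H1 has made 21% of its change in bond order. On average the two forming and breaking bonds stand at 17% of their change in bond order. The same structure has a synchronicity of 0.78 at the transition state.

B: And the motion through the saddle point?

A: Of the stretching of the two forming and breaking bonds in the imaginary mode, H1-C7 makes up 97%, and of the stretching of the two forming and breaking bonds in the imaginary mode, B1-H1 makes up 3%. Along the path the bonds change in one stage.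

B: Where on the path does the saddle point stand, then?

A: The blind forecast that the transition state would be early holds: this is an early transition state.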